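The forecaster saw this drawing and was told which bonds change: `c1c2c(cccc2)n[c:2](c1[C@H]1N(C(C)=O)N=C(NC(C)=O)S1)[Cl:3].c1c[c:9]([O-:7])ccc1F>>c1cc2c(cc1)cc([C@@H]1SC(NC(C)=O)=NN1C(=O)C)[c:2]([O:7][c:9]1ccc(F)cc1)n2.[Cl-:3]`. It could not see how high the barrier is or how long any bond is at the transition state, and it saw no number from any calculation.

What does the drawing show? In the substrate, Cl3 sits on C2, a ring carbon bonded to the ring nitrogen. The neighbouring ring carbon carries a five-membered ring that contains sulfur. In the 4-fluorophenoxide, O7 bears the negative charge and is bonded to C9. C2-O7 forms and C2-Cl3 breaks, which gives the aryl ether and chloride. The step is an attack of an anion on an aromatic carbon that carries a halogen.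

What should the saddle point look like? The forecaster reasoned that the ring nitrogen could take up the negative charge. It judged the phenoxide to be a rather weak nucleophile and chloride to be much the better leaving group. The forecaster concluded that forming the carbon-oxygen bond should govern the top of the barrier. At the saddle point O7 would stand fairly far from C2, and C2-Cl3 would be moderately stretched.

How high should the barrier be? The forecaster reasoned that in the gas phase the phenoxide would sit strongly bound to the amide hydrogen of the acetamido group. It expected much of that binding to be given up for O7 to reach C2. It thought that charge spreading into the quinoline would offset part of that cost. The barrier should therefore stand above that of a bare ion-dipole pair.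

How high is it in the calculation? The source of energies and structures is OrbMol v2, a neural network potential. Gas-phase electronic energy is meant, measured from the complex of both partners. Computed, the step has a -45.5 kcal/mol reaction energy from start to end of the path, with the products still together as one complex. The reactants face a barrier that comes to 9.6 kcal/mol. The blind guess of 21.0 kcal/mol for the barrier came out 11.4 kcal/mol too high. Only one starting arrangement and conformer of the partners was followed.

How do the bonds at the transition state look? GFN2-xTB gave the Wiberg bond orders and the charges. On the oxygen side, the computed structure shows a bond order of 0.47 for C2-O7 in the transition state and a bond order of 1.17 for C9-O7. On the chlorine side it has a bond order of 0.86 for C2-Cl3.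

How far apart are C2 and O7? The calculation places C2-O7 at 1.36 Å in the path's last minimum, and it has C2-O7 measuring 1.79 Å in the transition structure. The guess of 1.85 Å for C2-O7 ended up 0.06 Å too long.

And the bond to chlorine? The computed structures have C2-Cl3 of length 1.75 Å at the path's start and C2-Cl3 at 1.81 Å at the saddle. The guess of 2.05 Å for C2-Cl3 was 0.24 Å too long. The potential stands in for ωB97M-V with def2-TZVPD. To match DFT on similar steps, the energy of the saddle point was lowered by three tenths of a kcal/mol.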